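`CC(C)(C)[C@H:8]([CH:3]=[CH2:4])[S:9][C:2]#[N:6]`

The bond N6-C4 has to be made and the bond S9-C8 has to be broken in `CC(C)(C)[C@H:8]([CH:3]=[CH2:4])[S:9][C:2]#[N:6]>>CC(C)(C)/[CH:8]=[CH:3]/[CH2:4][N:6]=[C:2]=[S:9]`.

The step drawn here, read from left to right, is a [3,3]-sigmatropic rearrangement of an allylic cyanate or thiocyanate to an isocyanate or isothiocyanate.

What is the molecule on the left? It is an allylic thiocyanate. Its C8 is a stereocentre that carries one hydrogen, a tert-butyl group, S9 and the vinyl group made up of C3 and C4. S9 is bonded to C2, and C2 is joined to N6 by the triple bond of the cyano group.

What is the molecule on the right? It is an allylic isothiocyanate. C4 is now a methylene group carrying N6. C8 keeps its tert-butyl group at one end of an alkene drawn trans, with the methylene group on C3 at the other end, and the stereocentre of the left side is gone.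

Which atoms take part? On the left, N6, C2, S9, C8, C3 and C4 stand in a row of six atoms, with N6 and C4 as its two ends and S9-C8 as its middle bond.

What becomes of the bonds in between? C2-S9 rises to a double bond, and N6-C2 drops from a triple to a double bond. C8-C3 rises to a double bond, and C3-C4 drops to a single bond.

All energies are electronic energies in the gas phase; each reaction energy is taken between the reactant and the product, each at its lowest located minimum; only the level of the energy changes: the geometries are those of B3LYP-D3(BJ)/def2-SVP.

From B3LYP-D3(BJ)/def2-SVP to ωB97M-V/def2-TZVP this step's reaction energy goes from -13.3 kcal/mol to -5.5 kcal/mol; that is a shift of +7.8 kcal/mol.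

In this class, with 378 steps counted, the shift has its median at +5.6 kcal/mol; +2.3 kcal/mol to +8.8 kcal/mol holds eight of ten; this step is among those counted and lies inside that span.

For a further step in this class, its reaction energy at B3LYP-D3(BJ)/def2-SVP plus 5.6 kcal/mol stands for the one at ωB97M-V/def2-TZVP, usually to within 3.3 kcal/mol, that span's farthest reach from its median; it is the shift's spread that the margin measures: how near either level comes to the true value is another matter.

Worked on this step, -13.3 kcal/mol plus 5.6 kcal/mol makes -7.7 kcal/mol; at ωB97M-V/def2-TZVP the calculation gives -5.5 kcal/mol, a gap of 2.2 kcal/mol, inside the margin.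

How often such an estimate holds was counted on some computed cases of the class; for further cases it may hold less often.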